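Which bonds change between which atoms in the step `[CH:3]#[N+:1][CH2-:7].CS[CH:2]=[CH2:9]>>CS[C@@H:2]1[CH2:7][N:1]=[CH:3][CH2:9]1`, and what does the calculation give for its barrier? The first molecule, `[CH:3]#[N+:1][CH2-:7]`, is a chain of three heavy atoms with hydrogen as its sole substituent. C3, at one end, bears one hydrogen and is triply bonded to N1, the central atom, which carries the formal positive charge. C7, at the other end, is a methylene carbon with the formal negative charge, singly bonded to N1. The second molecule, `CS[CH:2]=[CH2:9]`, has a carbon-carbon double bond between C2 and C9. C2 bears one hydrogen and a sulfur atom, and that sulfur carries a methyl group. C9 is a methylene end with two hydrogens and no other group.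

The step drawn here, read from left to right, is a 1,3-dipolar cycloaddition of a nitrile ylide to an alkene.

Each end of the three-atom chain meets one end of the double bond. C3-C9 is a new bond, joining the end of the chain that bears one hydrogen to the methylene end of the alkene. C7-C2 is a new bond, joining the methylene end of the chain to the carbon that bears sulfur. Two bonds form, and the drawing shows none that breaks. C9-C2 drops to a single bond. The carbon-nitrogen triple bond of the chain is a carbon-nitrogen double bond on the product side. The product, `CS[C@@H:2]1[CH2:7][N:1]=[CH:3][CH2:9]1`, holds a new five-membered ring of C2, C7, N1, C3 and C9, the formal charges are gone, and C2 is a stereocentre drawn in one configuration, bearing the sulfur group, one hydrogen and two ring carbons.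

Both barriers are electronic energies in the gas phase, counted from the separated molecules, on geometries from B3LYP-D3(BJ)/def2-SVP. From B3LYP-D3(BJ)/def2-SVP to B3LYP-D3(BJ)/def2-TZVP this step's barrier goes from 7.3 kcal/mol to 9.0 kcal/mol: by +1.7 kcal/mol. That move has a median of +1.8 kcal/mol in its class (102 steps computed alike) and runs from +1.4 kcal/mol to +2.2 kcal/mol in eight of ten: this step lies inside that span. What to allow for on a next step of this class computed alike: 0.4 kcal/mol around the barrier at B3LYP-D3(BJ)/def2-SVP with the class's median added, as in eight of ten or more of these steps. Tried on this step: 9.1 kcal/mol expected, 9.0 kcal/mol found at B3LYP-D3(BJ)/def2-TZVP: off by 0.1 kcal/mol, inside the allowance.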